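The bonds to make and break are all there in the drawing, `CC(C)(c1ccoc1)[C:9]#[CH:6].C[BH:8]C>>CC(C)(c1ccoc1)[C:9](=[CH2:6])[B:8](C)C`: C9-B8 and C6-H8 have to be made, and B8-H8 has to be broken. As drawn, from left to right, this step is a hydroboration of an alkyne by a free monomeric borane, boron and hydrogen adding to one side over four centres. The alkyne, `[CH:6]#[C:9]C(C)(C)c1ccoc1`, is a terminal one. C6 is its end carbon and carries a single hydrogen; C9 is the inner alkyne carbon and carries no hydrogen. C9 is joined to a carbon that bears two methyl groups and a furan ring, and that ring is attached through a ring carbon one atom away from the ring oxygen. In the borane, `C[BH:8]C`, B8 carries two methyl groups and H8, and nothing else. On the product side stands one molecule, `[CH2:6]=[C:9]([B:8](C)C)C(C)(C)c1ccoc1`. C9-B8 is the new bond at the inner carbon, and the dimethylboryl group sits on C9, on the same carbon as the substituent that bears the furan ring. H8 passes from B8 to C6. C6 is now a methylene end carrying two hydrogens. C9-C6, drawn triple in the alkyne, is drawn double in the product. Both levels are run on one set of geometries, from B3LYP-D3(BJ)/def2-SVP; reaction energies are differences between the separate, relaxed molecules of the two sides; the comparison is of electronic energies in the gas phase. This step's reaction energy is -50.8 kcal/mol at B3LYP-D3(BJ)/def2-SVP and -46.0 kcal/mol at B3LYP-D3(BJ)/def2-TZVP, a shift of +4.8 kcal/mol. Among the 104 steps counted for this class, the median shift is +4.4 kcal/mol, with eight of ten between +4.0 kcal/mol and +5.3 kcal/mol; among those counted, this step lies inside that span. For a further step in this class, add 4.4 kcal/mol to its reaction energy at B3LYP-D3(BJ)/def2-SVP to estimate the one at B3LYP-D3(BJ)/def2-TZVP, usually to within 0.9 kcal/mol (how far the span above reaches from its median); the margin is on the shift between the two levels alone, not on how accurate either level is. This step by the rule: -50.8 kcal/mol plus 4.4 kcal/mol comes to -46.4 kcal/mol, where B3LYP-D3(BJ)/def2-TZVP gives -46.0 kcal/mol, 0.4 kcal/mol away, inside the margin.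

How often such an estimate holds was counted on some computed cases of the class; for further cases it may hold less often.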